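In `C[C:5](=[O:9])[C@H:1]([SiH3:4])c1ccoc1`, C1 carries a hydrogen, a silyl group and a furan ring, and it stands next to the carbonyl carbon C5, which bears a methyl group and the oxygen O9. The step as drawn is `C[C:5](=[O:9])[C@@H:1](c1ccoc1)[SiH3:4]>>C/[C:5]([O:9][SiH3:4])=[CH:1]/c1ccoc1`. The step drawn here, read from left to right, is a 1,3-shift of a silyl group from carbon to oxygen. Si4-O9 forms and Si4-C1 breaks in the same step. In the drawn product, C1-C5 rises to a double bond and C5-O9 drops to a single bond, while the furan ring stays on C1 and the methyl group stays on C5.

The forecaster reasoned that gaining a much stronger silicon-oxygen bond for a silicon-carbon bond should outweigh trading a carbonyl pi bond for a weaker carbon-carbon pi bond. It expected conjugation with the furan ring to stabilize the new double bond further. The forecaster thought that the substituents on the alkene should add to that stabilization. It concluded that the reaction would run clearly downhill. For the barrier, the forecaster pictured a cyclic transition state with silicon bound to C1 and O9 at once. It reasoned that the cost of this arrangement would set the height of the climb. It expected the carbonyl group and the furan ring to ease that cost by delocalizing negative charge on C1. It thought that a silyl group with only hydrogens on silicon should take on extra coordination cheaply.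

What follows is electronic energy at ωB97M-V/def2-TZVP on geometries from B3LYP-D3(BJ)/def2-SVP in the gas phase wherever nothing else is named, with each barrier counted from the reactant at its lowest located minimum. The step faces a barrier of 28.6 kcal/mol in electronic energy above the reactant at its lowest located minimum at ωB97M-V/def2-TZVP//B3LYP-D3(BJ)/def2-SVP in the gas phase. The blind forecast of 30.0 kcal/mol for the barrier in electronic energy above the reactant at its lowest located minimum at ωB97M-V/def2-TZVP//B3LYP-D3(BJ)/def2-SVP in the gas phase came out 1.4 kcal/mol too high, which counts as a hit.

What does this saddle point look like in other kinds of energy? Zero-point energy is the vibrational energy that a molecule keeps even in its lowest vibrational state. With that term included, the step faces a barrier of 28.2 kcal/mol in electronic energy with zero-point energy above the reactant at its lowest located minimum at ωB97M-V/def2-TZVP//B3LYP-D3(BJ)/def2-SVP in the gas phase. Enthalpy brings a barrier of 27.7 kcal/mol in enthalpy above the reactant at its lowest located minimum at ωB97M-V/def2-TZVP//B3LYP-D3(BJ)/def2-SVP in the gas phase. The free energy comes as a barrier of 29.1 kcal/mol in free energy (harmonic, 1 atm) above the reactant at its lowest located minimum at ωB97M-V/def2-TZVP//B3LYP-D3(BJ)/def2-SVP in the gas phase. Going from electronic energy to free energy (harmonic, 1 atm) at B3LYP-D3(BJ)/def2-SVP in the gas phase moves the barrier, counted from the reactant at its lowest located minimum, by 0.5 kcal/mol, which counts as about the same. Treating the low modes after Grimme gives a barrier of 28.8 kcal/mol in free energy (low modes after Grimme, 1 atm) above the reactant at its lowest located minimum at ωB97M-V/def2-TZVP//B3LYP-D3(BJ)/def2-SVP in the gas phase. The other standard state brings a barrier of 29.1 kcal/mol in free energy (harmonic, 1 M) above the reactant at its lowest located minimum at ωB97M-V/def2-TZVP//B3LYP-D3(BJ)/def2-SVP in the gas phase. Its counterpart with the Grimme treatment is a barrier of 28.8 kcal/mol in free energy (low modes after Grimme, 1 M) above the reactant at its lowest located minimum at ωB97M-V/def2-TZVP//B3LYP-D3(BJ)/def2-SVP in the gas phase.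

From where is the climb counted? The minimum at the reactant end of the path is a starting point of its own. Counted from there, the calculation has a barrier of 28.6 kcal/mol in electronic energy above the minimum at the reactant end of the path at ωB97M-V/def2-TZVP//B3LYP-D3(BJ)/def2-SVP in the gas phase.

Now to where the step leads. The path closes with a reaction energy in electronic energy between the minima at the two ends of the path at ωB97M-V/def2-TZVP//B3LYP-D3(BJ)/def2-SVP in the gas phase that comes to -10.6 kcal/mol. The geometry method has a reaction energy in electronic energy between the minima at the two ends of the path at B3LYP-D3(BJ)/def2-SVP in the gas phase that comes to -9.6 kcal/mol. The separated molecules yield a reaction energy in electronic energy between the separate, relaxed molecules of the two sides at ωB97M-V/def2-TZVP//B3LYP-D3(BJ)/def2-SVP in the gas phase that comes to -11.1 kcal/mol. The blind forecast of -18.0 kcal/mol for the reaction energy in electronic energy between the separate, relaxed molecules of the two sides at ωB97M-V/def2-TZVP//B3LYP-D3(BJ)/def2-SVP in the gas phase came out 6.9 kcal/mol too low.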